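`C1O[C@@H:1]2[C@@H]3[C@H]1[O:2][C@@H:4]32`

Which of C1-H4, C4-H4 and C1-C4 are made, and which are broken, in `C1O[C@@H:1]2[C@@H]3[C@H]1[O:2][C@@H:4]32>>C1O[CH2:1][C@@H]2[C@H]1[O+:2]=[C-:4]2`? In this step, as in every member of its class, a carbon-hydrogen bond forms, a carbon-carbon bond breaks, a carbon-hydrogen bond breaks and a carbon-oxygen single bond becomes a double bond; the members are steps that start from one molecule, all from two public data sets and recomputed here. Membership goes by the changing bonds and by which of them share an atom, not by what else the molecule bears; the largest member has 10 non-hydrogen atoms.

What is the reactant? It is a tricyclic molecule of five carbon atoms and two oxygen atoms. Its three-membered ring holds C1, C4 and an unlabelled methine carbon. That methine carbon, a second methine carbon, O2 and C4 make up a four-membered ring. The five-membered ring holds C1, the unlabelled oxygen, a methylene carbon and the same two methine carbons.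

What sits at the reacting atoms? C1 bears one hydrogen and is bonded to the unlabelled oxygen, C4 and a methine carbon. C4 bears H4 and is bonded to C1, O2 and a methine carbon. O2 is an ether oxygen between C4 and a methine carbon.

Which bonds change? C4-H4 breaks and C1-H4 forms. C1-C4 breaks in the same step, and the three-membered ring opens. C4-O2 rises to a double bond. At the saddle point, three of the four named atoms form a ring, and the other labelled atom lies outside it.

What is new in the product? C4 now bears no hydrogen and is bonded to O2 and a methine carbon; the drawing puts a formal negative charge on C4 and a formal positive charge on O2. C1 now bears two hydrogens as a methylene carbon.

B3LYP-D3(BJ)/def2-SVP for energies, geometries and harmonic frequencies alike, an ideal gas at 298.15 K and 1 atm; in this class one molecule passes through the saddle point, and barriers count from the minimum at the reactant end of the path. The Gibbs free energy of activation is the electronic barrier plus the changes in zero-point energy and thermal enthalpy, plus the entropy term, which is minus the temperature times the change in entropy. -3.4 kcal/mol: that is the correction of this step, whose barrier is 49.5 kcal/mol in electronic energy and 46.1 kcal/mol in free energy. The entropy term alone comes to -0.2 kcal/mol: a single molecule keeps its translation and nearly all its rotation on the way to the saddle point. -4.2 kcal/mol is the median correction over 199 of the class's steps, and -6.1 kcal/mol to -3.2 kcal/mol holds four in five of them; the step told here lies inside that range. An estimate for a further step of the class: its electronic barrier with 4.2 kcal/mol taken off, give or take 1.9 kcal/mol; at least four counted steps in five bear that out. 49.5 kcal/mol less 4.2 kcal/mol leaves 45.3 kcal/mol; computed: 46.1 kcal/mol; the gap, 0.8 kcal/mol, lies inside the margin.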